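Which bonds have to be made and broken in `C/[C:9](O)=[N:3]/[C:5](N)=[CH:8]\C>>C[C:9]1(O)[N:3]=[C:5](N)[CH:8]1C`, and what does the barrier of this step say for a next step of its class? Sorted by what happens to the bonds, this step stands with steps that start from one molecule, from a public data set, recomputed alike, in which likewise a carbon-carbon bond forms, a carbon-nitrogen single bond becomes a double bond, a carbon-carbon double bond becomes a single bond and a carbon-nitrogen double bond becomes a single bond. In the steps of one class the same bonds change and the same ones share an atom; the members have at most 10 non-hydrogen atoms.

C9-C8 has to be made, and no bond has to be broken outright; the three other bonds that change only change their order. The reactant is an open chain of the four reacting atoms C9, N3, C5 and C8, drawn with a double bond from C9 to N3, a single bond from N3 to C5 and a double bond from C5 to C8. C9 carries a methyl group and a hydroxyl group, C5 carries an amino group, C8 carries one hydrogen and a methyl group, and N3 carries no hydrogen. The new bond joins the two ends of this chain. C9-N3 drops to a single bond, C5-N3 rises to a double bond, and C5-C8 drops to a single bond. At the saddle point the reacting atoms form a ring of four atoms.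

The product is a four-membered ring closed by the new carbon-carbon bond: C9 now bears the methyl and hydroxyl groups on four single bonds, C8 bears its hydrogen and methyl group, and C5 bears the amino group and the double bond to N3.

Barriers from the minimum at the reactant end of the path, in electronic energy, in the gas phase, on geometries optimised at B3LYP-D3(BJ)/def2-SVP. Between B3LYP-D3(BJ)/def2-SVP and ωB97M-V/def2-TZVP this step's barrier moves by +0.7 kcal/mol: from 47.5 kcal/mol to 48.2 kcal/mol. The 289 steps of its class computed alike show -0.8 kcal/mol in the median for that change, eight of ten between -3.4 kcal/mol and +0.7 kcal/mol: this step lies at the upper edge of that span. Here the allowance outweighs the class's median move, -0.8 kcal/mol; the barrier at ωB97M-V/def2-TZVP of a next step computed alike is estimated by its barrier at B3LYP-D3(BJ)/def2-SVP with the class's median added, give or take 2.6 kcal/mol: it held in eight of ten or more of these steps. If nothing is added, this step's barrier at B3LYP-D3(BJ)/def2-SVP is 0.7 kcal/mol off the one at ωB97M-V/def2-TZVP; the sum with the median, 46.7 kcal/mol, is 1.5 kcal/mol off, within the allowance; for this one step adding the median widens the miss. This step is itself among the 289 steps counted.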